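I start with what is drawn. One partner is `CC[C:6]#[N+:9][O-:5]`: an ethyl group sits on C6, C6 is triply bonded to N9, and N9 carries the positive charge beside the negative O5. The other is `C[C:4]1=[CH:3]CCC1=O`, a five-membered ring ketone. C4 bears a methyl group and is joined to the carbonyl carbon. C3 bears one hydrogen and is joined to a ring methylene.

Two bonds form. C6-C3 closes, and O5-C4 closes as well. The reacting atoms make a ring of five atoms at the transition state, and the product is `CCC1=NO[C@@]2(C)C(=O)CC[C@@H]12`.

How high is the climb? The forecaster reasoned that additions of this kind to plain alkenes cost little and that the ketone next to the double bond should help slightly. It reasoned that making a carbon with four carbon or oxygen neighbours at C4 would push the barrier up again, and it expected the ring alkene to be unable to twist out of the way. For the reaction energy the forecaster expected a strong release, since two pi bonds would become two sigma bonds and the formal charges would vanish. It thought the ring fusion would take a small part of that back.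

Now I need a convention: barriers are counted from the separated molecules; unless something else is named they are given in electronic energy, in the gas phase, at ωB97M-V/def2-TZVP//B3LYP-D3(BJ)/def2-SVP. For this saddle point I get a barrier of 14.2 kcal/mol in electronic energy above the separated molecules at ωB97M-V/def2-TZVP//B3LYP-D3(BJ)/def2-SVP in the gas phase. The blind forecast of 13.0 kcal/mol for the barrier in electronic energy above the separated molecules at ωB97M-V/def2-TZVP//B3LYP-D3(BJ)/def2-SVP in the gas phase lies 1.2 kcal/mol under the calculated value and counts as a hit. On the other side of the hill, the blind forecast of -40.0 kcal/mol for the reaction energy in electronic energy between the separate, relaxed molecules of the two sides at ωB97M-V/def2-TZVP//B3LYP-D3(BJ)/def2-SVP in the gas phase lies 2.9 kcal/mol over the calculated value.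

Next I change the kind of energy, step by step. With vibrations at rest included, going from electronic energy to electronic energy with zero-point energy at B3LYP-D3(BJ)/def2-SVP in the gas phase moves the barrier, counted from the separated molecules, by 0.8 kcal/mol, which counts as about the same. One step on, going from electronic energy to enthalpy at B3LYP-D3(BJ)/def2-SVP in the gas phase moves the barrier, counted from the separated molecules, by 0.3 kcal/mol, which counts as about the same. Then comes a barrier of 27.8 kcal/mol in free energy (harmonic, 1 atm) above the separated molecules at ωB97M-V/def2-TZVP//B3LYP-D3(BJ)/def2-SVP in the gas phase.

The treatment after Grimme lets each vibration's entropy lie between that of a harmonic oscillator and that of a free rotor, closer to the rotor the softer the vibration, while zero-point energy and enthalpy stay harmonic. With it I find a barrier of 28.4 kcal/mol in free energy (low modes after Grimme, 1 atm) above the separated molecules at ωB97M-V/def2-TZVP//B3LYP-D3(BJ)/def2-SVP in the gas phase. Changing the standard state as well leaves a barrier of 26.5 kcal/mol in free energy (low modes after Grimme, 1 M) above the separated molecules at ωB97M-V/def2-TZVP//B3LYP-D3(BJ)/def2-SVP in the gas phase.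

Finally I keep the geometries and swap the level: the barrier in electronic energy above the separated molecules in the gas phase, always with the saddle point and the minima on both sides as optimised at B3LYP-D3(BJ)/def2-SVP, comes to 8.7 kcal/mol at B3LYP-D3(BJ)/def2-SVP, 14.7 kcal/mol at M06-2X/6-311+G(d,p), 17.3 kcal/mol at M06-2X/def2-TZVP, 14.4 kcal/mol at ωB97X-D/6-311+G(d,p) and 14.2 kcal/mol at ωB97M-V/def2-TZVP.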